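Start with what sits on the reacting atoms in the drawing: `N#Cc1cccc(/[N:8]=[CH:5]/[CH:4]=[CH:9]\[CH3:7])c1>>N#Cc1cccc([NH:8]/[CH:5]=[CH:4]\[CH:9]=[CH2:7])c1`. What does N8 carry? A benzene ring bearing a cyano group, and a double bond to C5. What does C7 carry? Three hydrogens, one of them named H7, and a bond to C9. Now follow the chain: C5 is joined to C4, and C4 is double-bonded to C9, so N8, C5, C4, C9 and C7 stand in one line of atoms. Which bonds must change? You can read that off both sides. The N-H bond H7-N8 forms and H7-C7 breaks. C7-C9 rises to a double bond, and so does C4-C5. C9-C4 drops to a single bond, and so does C5-N8. As drawn, from left to right, this step is a [1,5] sigmatropic shift of hydrogen from a methyl group, cis to the imine carbon and facing the lone pair of nitrogen, to the nitrogen of a 1-azadiene, giving a dienamine.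

Two questions are open for you now. How high is the barrier of this step, and what does each change of level do to that number? Here the level is B3LYP-D3(BJ)/def2-SVP in the gas phase, energies are told in electronic energy and a barrier is measured from the reactant at its lowest located minimum, save where something else is named. The saddle point and the minima on both sides were optimised at B3LYP-D3(BJ)/def2-SVP, and every other level in this case is a single point on those geometries.

Take the shifts now. Begin with the level whose name differs from the geometry's own in the basis set alone: going from B3LYP-D3(BJ)/def2-SVP to B3LYP-D3(BJ)/def2-TZVP//B3LYP-D3(BJ)/def2-SVP, in electronic energy in the gas phase, raises the barrier, counted from the reactant at its lowest located minimum, by 2.6 kcal/mol. Keep that basis set and put another name in front: going from B3LYP-D3(BJ)/def2-SVP to PBE0-D3(BJ)/def2-TZVP//B3LYP-D3(BJ)/def2-SVP, in electronic energy in the gas phase, moves the barrier, counted from the reactant at its lowest located minimum, by 0.4 kcal/mol: the two values count as about the same. The next level keeps the basis set of the geometry's own level: going from B3LYP-D3(BJ)/def2-SVP to ωB97X-D/def2-SVP//B3LYP-D3(BJ)/def2-SVP, in electronic energy in the gas phase, raises the barrier, counted from the reactant at its lowest located minimum, by 1.4 kcal/mol. Two levels remain, and they share their first name. For one of them, going from B3LYP-D3(BJ)/def2-SVP to M06-2X/6-31G(d)//B3LYP-D3(BJ)/def2-SVP, in electronic energy in the gas phase, raises the barrier, counted from the reactant at its lowest located minimum, by 5.5 kcal/mol. For the other, going from B3LYP-D3(BJ)/def2-SVP to M06-2X/6-311+G(d,p)//B3LYP-D3(BJ)/def2-SVP, in electronic energy in the gas phase, raises the barrier, counted from the reactant at its lowest located minimum, by 3.7 kcal/mol.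

And the barriers themselves? The passage of H7 from C7 to N8 meets a barrier that comes to 26.2 kcal/mol above the reactant at its lowest located minimum, in electronic energy at B3LYP-D3(BJ)/def2-SVP in the gas phase. The series of single points opens with a barrier that comes to 28.8 kcal/mol above the reactant at its lowest located minimum, in electronic energy at B3LYP-D3(BJ)/def2-TZVP//B3LYP-D3(BJ)/def2-SVP in the gas phase. Next in the same order comes a barrier that comes to 26.6 kcal/mol above the reactant at its lowest located minimum, in electronic energy at PBE0-D3(BJ)/def2-TZVP//B3LYP-D3(BJ)/def2-SVP in the gas phase. Then you have a barrier that comes to 27.6 kcal/mol above the reactant at its lowest located minimum, in electronic energy at ωB97X-D/def2-SVP//B3LYP-D3(BJ)/def2-SVP in the gas phase. The pair with the shared first name starts with a barrier that comes to 31.7 kcal/mol above the reactant at its lowest located minimum, in electronic energy at M06-2X/6-31G(d)//B3LYP-D3(BJ)/def2-SVP in the gas phase. Its partner gives a barrier that comes to 29.9 kcal/mol above the reactant at its lowest located minimum, in electronic energy at M06-2X/6-311+G(d,p)//B3LYP-D3(BJ)/def2-SVP in the gas phase.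

What about the two ends of the step? Take the levels in the same order once more. The geometry's own level gives a reaction energy of 0.2 kcal/mol between the reactant and the product, each at its lowest located minimum, in electronic energy at B3LYP-D3(BJ)/def2-SVP in the gas phase. The first single point gives a reaction energy of 1.5 kcal/mol between the reactant and the product, each at its lowest located minimum, in electronic energy at B3LYP-D3(BJ)/def2-TZVP//B3LYP-D3(BJ)/def2-SVP in the gas phase. The second gives a reaction energy of 1.1 kcal/mol between the reactant and the product, each at its lowest located minimum, in electronic energy at PBE0-D3(BJ)/def2-TZVP//B3LYP-D3(BJ)/def2-SVP in the gas phase. The third gives a reaction energy of 0.6 kcal/mol between the reactant and the product, each at its lowest located minimum, in electronic energy at ωB97X-D/def2-SVP//B3LYP-D3(BJ)/def2-SVP in the gas phase. The fourth gives a reaction energy of 5.1 kcal/mol between the reactant and the product, each at its lowest located minimum, in electronic energy at M06-2X/6-31G(d)//B3LYP-D3(BJ)/def2-SVP in the gas phase. The series closes with a reaction energy of 1.7 kcal/mol between the reactant and the product, each at its lowest located minimum, in electronic energy at M06-2X/6-311+G(d,p)//B3LYP-D3(BJ)/def2-SVP in the gas phase.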